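Bonds to make in `C/[N:1]=[N+:9](\C)[N-:6]C(=O)C(F)(F)F.CCOC(=O)[C:2]#[CH:3]>>CCOC(=O)[C:2]1=[CH:3][N:1](C)[N:9](C)[N:6]1C(=O)C(F)(F)F`: N1-C3 and N6-C2. As drawn, from left to right, this step is a 1,3-dipolar cycloaddition of an azimine to an alkyne.

The azimine is an open chain of three nitrogens, N1, N9 and N6. N1 carries a methyl group and is drawn double-bonded to N9. N9 carries another methyl group and the formal positive charge, and a single bond joins it to N6. N6 carries the formal negative charge and a trifluoroacetyl group, attached through that group's carbonyl carbon. The two chain ends, N1 and N6, are the atoms that take up new bonds; N9, in the centre of the chain, takes up none.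

The alkyne is a terminal one. C3 carries one hydrogen, C2 carries the ethyl ester group through the ester's carbonyl carbon, and a triple bond joins C3 and C2.

The labels fix the pairing: N1, the methyl-bearing end, bonds to C3, the carbon with the hydrogen; N6, the end with the trifluoroacetyl group, bonds to C2, the carbon with the ester group. No bond breaks as drawn. The old bonds change in order instead: N1-N9 drops to a single bond, and C3-C2 drops to a double bond. N9-N6 is drawn as a single bond on both sides of the arrow.

The product is a five-membered ring of three nitrogens and two carbons. In it N1 and N9 each bear a methyl group, N6 the trifluoroacetyl group, C2 the ester group and C3 its hydrogen, and the formal charges are gone.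

Geometries from B3LYP-D3(BJ)/def2-SVP; on them electronic energies in the gas phase, barriers from the separated molecules. This step's barrier is 2.8 kcal/mol at B3LYP-D3(BJ)/def2-SVP and 9.5 kcal/mol at ωB97M-V/def2-TZVP: it moves by +6.7 kcal/mol. Eight of ten of the 255 steps of its class computed alike show a move between +3.8 kcal/mol and +7.3 kcal/mol, with a median of +6.0 kcal/mol: this step lies inside that span. The barrier at B3LYP-D3(BJ)/def2-SVP with the class's median added came within 2.2 kcal/mol of the barrier at ωB97M-V/def2-TZVP in eight of ten or more of these steps: allow for as much on a next step of the class. Tried on this step: 8.8 kcal/mol expected, 9.5 kcal/mol found at ωB97M-V/def2-TZVP: off by 0.7 kcal/mol, inside the allowance.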